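I begin with the drawing. The step is `C[C:2](C/[C:6](N)=[C:8](\C)N)=[O:4]>>C[C:2]12C[C:6]1(N)[C:8](C)(N)[O:4]2`. C2 carries a methyl group and the carbonyl oxygen O4. A methylene group joins C2 to C6. C6 carries an amino group and a double bond to C8, and C8 carries a methyl group and an amino group of its own.

Now the changes. C6-C2 forms. C8-O4 forms. C6-C8 drops to a single bond, and C2-O4 drops to a single bond. The product as drawn has a three-membered ring of C2, the methylene carbon and C6, and a four-membered ring of C2, C6, C8 and O4.

I turn to the path. At the saddle point the reacting atoms form a ring of four atoms. I take that saddle point and the minima on both sides as optimised at B3LYP-D3(BJ)/def2-SVP, in the gas phase. Every other level is a single point on those geometries. How high is the barrier at the geometry's own level? What does each other level give for this saddle point? And what reaction energy does each level give?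

The level is B3LYP-D3(BJ)/def2-SVP in the gas phase and the energies are given in electronic energy, unless something else is named; a barrier is counted from the minimum at the reactant end of the path.

The barrier comes first. I start with a 55.0 kcal/mol barrier in electronic energy above the minimum at the reactant end of the path at B3LYP-D3(BJ)/def2-SVP in the gas phase. The next single point gives a 55.5 kcal/mol barrier in electronic energy above the minimum at the reactant end of the path at B3LYP/def2-SVP//B3LYP-D3(BJ)/def2-SVP in the gas phase. I move on to the two remaining levels. For the next one I write down a 53.5 kcal/mol barrier in electronic energy above the minimum at the reactant end of the path at M06-2X/def2-TZVP//B3LYP-D3(BJ)/def2-SVP in the gas phase. The last one leaves me with a 52.5 kcal/mol barrier in electronic energy above the minimum at the reactant end of the path at ωB97M-V/def2-TZVP//B3LYP-D3(BJ)/def2-SVP in the gas phase.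

Reaction energies next. The step has a 34.1 kcal/mol reaction energy in electronic energy between the minima at the two ends of the path at B3LYP-D3(BJ)/def2-SVP in the gas phase. I keep the same order of levels and note a 33.7 kcal/mol reaction energy in electronic energy between the minima at the two ends of the path at B3LYP/def2-SVP//B3LYP-D3(BJ)/def2-SVP in the gas phase. The list goes on with a 28.7 kcal/mol reaction energy in electronic energy between the minima at the two ends of the path at M06-2X/def2-TZVP//B3LYP-D3(BJ)/def2-SVP in the gas phase. It ends with a 28.6 kcal/mol reaction energy in electronic energy between the minima at the two ends of the path at ωB97M-V/def2-TZVP//B3LYP-D3(BJ)/def2-SVP in the gas phase.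

Now I set each barrier against the geometry's own level. I begin with the dispersion term. At B3LYP-D3(BJ)/def2-SVP, in electronic energy, the D3(BJ) dispersion term moves the barrier, counted from the minimum at the reactant end of the path, by 0.6 kcal/mol, which counts as about the same. Then I take the next level. Set against B3LYP-D3(BJ)/def2-SVP, M06-2X/def2-TZVP//B3LYP-D3(BJ)/def2-SVP lowers the barrier, counted from the minimum at the reactant end of the path, by 1.5 kcal/mol, both in electronic energy in the gas phase. One shift remains. Set against B3LYP-D3(BJ)/def2-SVP, ωB97M-V/def2-TZVP//B3LYP-D3(BJ)/def2-SVP lowers the barrier, counted from the minimum at the reactant end of the path, by 2.5 kcal/mol, both in electronic energy in the gas phase.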